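The question is which bonds change, between which labelled atoms, and how high the barrier is in `Fc1cccc([C:6]#[N+:4][N-:9][C:1](c2ccccc2)=[O:2])c1>>Fc1cccc(-[c:6]2[o:2][c:1](-c3ccccc3)[n:9][n:4]2)c1`.

C6 carries a phenyl ring with a fluorine atom in the meta position, and its other bonds all run to N4. C1 carries an unsubstituted phenyl ring and is double-bonded to O2, so C1 and O2 belong to a benzoyl group. Between these two carbon atoms stand the two nitrogen atoms. N4 is joined to C6 by a triple bond and bears the formal positive charge; N9 is bonded to C1 and bears the formal negative charge. The reactant is therefore an open chain that runs C6, N4, N9, C1, O2, with an aryl ring on each of its carbon atoms.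

As drawn, from left to right, this step is a ring closure of an N-acyl nitrile imine to a 1,3,4-oxadiazole.

The two ends of the chain join: O2 attaches to C6, and the C6-O2 bond forms. This is the one new bond between atoms that stand apart in the reactant, and the drawing shows no bond breaking. The remaining changes are changes of order. C1-O2 drops to a single bond, and N9-C1 rises to a double bond. C6-N4 gives up one of its three bonds and drops to a double bond. The bond between the two nitrogen atoms stays in place. New in the product is a neutral five-membered ring of C6, O2, C1, N9 and N4, in which O2 is bonded to both carbon atoms, the two nitrogen atoms are neighbours, C6 keeps its fluorinated aryl ring and C1 keeps its phenyl ring.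

In this class one molecule passes through the saddle point; level, geometries and harmonic frequencies: B3LYP-D3(BJ)/def2-SVP, gas phase; both barriers count from the reactant at its lowest located minimum. Vibrations keep half a quantum each even at absolute zero: the zero-point energy; its change on the way to the saddle point goes into the barrier. 6.5 kcal/mol in electronic energy, 6.1 kcal/mol with zero-point energy: a correction of -0.4 kcal/mol. 97 reactions counted for the class: a median correction of -0.4 kcal/mol, four in five between -0.5 kcal/mol and -0.3 kcal/mol. Among these reactions a correction of -0.4 kcal/mol brought the electronic barrier to the one with zero-point energy, within a margin of 0.1 kcal/mol, in at least four cases in five. For this reaction the median correction gives 6.1 kcal/mol, the computed barrier 6.1 kcal/mol: a gap of 0.0 kcal/mol, inside the margin.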